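On the left of `[H]/N=[C:2](/N)[C:6](=C)[CH:1]=[O:4]>>[H]/N=[C:2](/N)[O:4][CH:1]=[C:6]=C`, an imine nitrogen and an amino nitrogen sit on C2, and next to C2 stands C6, which bears a methylene end. The steps of one class all share one pattern of changing bonds between the same elements; in this step a carbon-oxygen bond forms, a carbon-carbon bond breaks, a carbon-carbon single bond becomes a double bond and a carbon-oxygen double bond becomes a single bond; the members are steps that start from one molecule, taken from two public data sets and computed anew. Membership goes by the changing bonds and by which of them share an atom, not by what else the molecule bears; the largest member has 10 non-hydrogen atoms. The reactant `[H]/N=[C:2](/N)[C:6](=C)[CH:1]=[O:4]` is an open-chain aldehyde. C6 is the inner carbon of its alkene and the neighbour of the aldehyde carbon C1, and it bears no hydrogen. C1 bears one hydrogen and a double bond to O4. Read along the bonds, the reacting atoms make a chain: C2, C6, C1, O4, with C2 and O4 at its two ends and no bond between them as drawn. In the step, the new bond C2-O4 forms between those ends and C2-C6 breaks. C6-C1 rises to a double bond, and C1-O4 drops to a single bond. At the saddle point the reacting atoms form a ring of four atoms. The product `[H]/N=[C:2](/N)[O:4][CH:1]=[C:6]=C` is an allene: C6 now bears two double bonds, one to C1 and one to the methylene end, and has no other neighbour. C1 bears its hydrogen and O4, and O4 links C1 to C2, which now bears the oxygen and the two nitrogens. The two barriers are taken from the minimum at the reactant end of the path; one level serves throughout, B3LYP-D3(BJ)/def2-SVP, for geometries and harmonic frequencies too; free energies are for an ideal gas at 1 atm, 298.15 K; in this class one molecule passes through the saddle point. A free energy of activation holds more than the electronic barrier: the changes in zero-point energy and thermal enthalpy, and the entropy change times minus the temperature. For this step the calculation gives 80.3 kcal/mol in electronic energy and 76.2 kcal/mol in free energy: its correction is -4.1 kcal/mol. Taken alone the entropy term amounts to -0.8 kcal/mol; with one molecule, translation is kept and rotation nearly so, and what changes is vibration. Over 244 counted steps of the class: a median correction of -1.8 kcal/mol, -3.2 kcal/mol to -0.4 kcal/mol for four in five; this step's correction lies under that range. On a further step of the class take 1.8 kcal/mol off the electronic barrier and keep a margin of 1.4 kcal/mol: that held in at least four of five counted steps. Tried on this step: 80.3 kcal/mol with 1.8 kcal/mol taken off comes to 78.5 kcal/mol; the calculation gives 76.2 kcal/mol: 2.3 kcal/mol off, outside the margin.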